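Start with what sits on and next to the reacting atoms in `C/[N+:8]([CH2-:2])=[CH:1]/[C:3](C)=[O:5].c1cc([C:7]#[CH:9])co1>>C[N:8]1[CH2:2][C:7](c2ccoc2)=[CH:9][C@@H:1]1[C:3](C)=[O:5]`. C1 carries an acetyl group, joined through C3, whose oxygen is O5. C2 is a bare methylene end with the formal negative charge. N8 stands between them, with a methyl group and the formal positive charge. On the alkyne, C7 bears the furan ring and C9 bears only a hydrogen. Two bonds form, C1-C9 and C2-C7. The triple bond of the alkyne is drawn as a double bond in the product, the C1-N8 double bond drops to a single bond, and that product is a five-membered ring with one nitrogen.

The step drawn here, read from left to right, is a 1,3-dipolar cycloaddition of an azomethine ylide to an alkyne.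

From these structures the forecaster judged the ylide a fairly reactive dipole. It reasoned that alkynes were somewhat poorer partners than alkenes for this kind of ylide. From that it guessed a barrier in electronic energy above the separated molecules. The forecaster reasoned that two strong carbon-carbon bonds would be gained at the cost of one pi component of the triple bond and the weak pi system of the ylide. It expected an exothermic step.

How high is the climb? The setting, unless another is named: electronic energy, ωB97M-V/def2-TZVP//B3LYP-D3(BJ)/def2-SVP, the gas phase, with a barrier measured from the separated molecules. The transition state in the calculation has the carbonyl of the acetyl group s-cis to the reacting C1-N8 double bond. For that saddle point the calculation finds a barrier of 6.9 kcal/mol above the separated molecules, in electronic energy at ωB97M-V/def2-TZVP//B3LYP-D3(BJ)/def2-SVP in the gas phase. The blind forecast of 14.0 kcal/mol for the barrier in electronic energy above the separated molecules at ωB97M-V/def2-TZVP//B3LYP-D3(BJ)/def2-SVP in the gas phase lies 7.1 kcal/mol over the calculated value.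

Zero-point energy is the first correction, and it brings a barrier of 7.6 kcal/mol above the separated molecules, in electronic energy with zero-point energy at ωB97M-V/def2-TZVP//B3LYP-D3(BJ)/def2-SVP in the gas phase. Enthalpy comes next, with a barrier of 7.5 kcal/mol above the separated molecules, in enthalpy at ωB97M-V/def2-TZVP//B3LYP-D3(BJ)/def2-SVP in the gas phase.

The figure that goes into a rate is the cost of reaching the saddle point at a given temperature, heat and disorder included. Its first form here is a barrier of 18.5 kcal/mol above the separated molecules, in free energy (harmonic, 1 atm) at ωB97M-V/def2-TZVP//B3LYP-D3(BJ)/def2-SVP in the gas phase. Going from electronic energy to free energy (harmonic, 1 atm) at B3LYP-D3(BJ)/def2-SVP in the gas phase raises the barrier, counted from the separated molecules, by 11.6 kcal/mol. Switching the treatment of the low modes leads to a barrier of 20.4 kcal/mol above the separated molecules, in free energy (low modes after Grimme, 1 atm) at ωB97M-V/def2-TZVP//B3LYP-D3(BJ)/def2-SVP in the gas phase. A change of standard state then brings a barrier of 16.6 kcal/mol above the separated molecules, in free energy (harmonic, 1 M) at ωB97M-V/def2-TZVP//B3LYP-D3(BJ)/def2-SVP in the gas phase. With both changes in place, the calculation arrives at a barrier of 18.5 kcal/mol above the separated molecules, in free energy (low modes after Grimme, 1 M) at ωB97M-V/def2-TZVP//B3LYP-D3(BJ)/def2-SVP in the gas phase.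

Now to where the step leads. The path ends with a -62.1 kcal/mol reaction energy between the minima at the two ends of the path, in electronic energy at ωB97M-V/def2-TZVP//B3LYP-D3(BJ)/def2-SVP in the gas phase. The same path shows a -57.1 kcal/mol reaction energy between the minima at the two ends of the path, in electronic energy at B3LYP-D3(BJ)/def2-SVP in the gas phase. The two sides show a -72.3 kcal/mol reaction energy between the separate, relaxed molecules of the two sides, in electronic energy at ωB97M-V/def2-TZVP//B3LYP-D3(BJ)/def2-SVP in the gas phase. The blind forecast of -55.0 kcal/mol for the reaction energy in electronic energy between the separate, relaxed molecules of the two sides at ωB97M-V/def2-TZVP//B3LYP-D3(BJ)/def2-SVP in the gas phase lies 17.3 kcal/mol over the calculated value.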